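Let us put the reactant on the board, `C1CC1[c:12]1[c:1]([O:4][CH2:3][CH:10]=[CH2:2])[cH:6][cH:9][cH:8][cH:5]1`, and read what sits where. C1 is a ring carbon that carries the ether oxygen O4. O4 is bonded to the methylene C3, C3 to C10, and C10 holds a double bond to the terminal methylene C2. Next to C1 in the benzene ring stands C12, and C12 bears a cyclopropyl group where the other ring carbons C5, C8, C9 and C6 bear hydrogen. Now the product, `C1CC1[C@@:12]1([CH2:2][CH:10]=[CH2:3])[C:1](=[O:4])[CH:6]=[CH:9][CH:8]=[CH:5]1`. C12-C2 forms and O4-C3 breaks. C1-O4 rises to a double bond, which gives a ketone, and C3-C10 rises to a double bond while C10-C2 drops to a single bond. C12 ends with four carbon neighbours: the cyclopropyl group, the allyl chain, C1 and C5. In the calculation the atoms C12, C1, O4, C3, C10 and C2 close a ring of six at the saddle point, and its shape is a boat.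

How high does this saddle point lie, and what do we mean when we say that? From where do we count, and in which kind of energy? We need a convention: what follows is electronic energy at ωB97M-V/def2-TZVP on geometries from B3LYP-D3(BJ)/def2-SVP in the gas phase wherever nothing else is named, with each barrier counted from the reactant at its lowest located minimum. On that footing the calculation gives a barrier in electronic energy above the reactant at its lowest located minimum at ωB97M-V/def2-TZVP//B3LYP-D3(BJ)/def2-SVP in the gas phase that comes to 44.5 kcal/mol.

The starting point comes next. The path that leads back from the saddle point ends in a minimum of its own, and from there we find a barrier in electronic energy above the minimum at the reactant end of the path at ωB97M-V/def2-TZVP//B3LYP-D3(BJ)/def2-SVP in the gas phase that comes to 42.8 kcal/mol.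

Now we walk through the kinds of energy, always for the same saddle point. As for the vibrational ground state, going from electronic energy to electronic energy with zero-point energy at B3LYP-D3(BJ)/def2-SVP in the gas phase lowers the barrier, counted from the reactant at its lowest located minimum, by 2.0 kcal/mol. With it we have a barrier in electronic energy with zero-point energy above the reactant at its lowest located minimum at ωB97M-V/def2-TZVP//B3LYP-D3(BJ)/def2-SVP in the gas phase that comes to 42.6 kcal/mol. One rung on, the thermal terms yield a barrier in enthalpy above the reactant at its lowest located minimum at ωB97M-V/def2-TZVP//B3LYP-D3(BJ)/def2-SVP in the gas phase that comes to 42.4 kcal/mol.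

What happens to the soft vibrations in the entropy? In the treatment after Grimme, each vibration's entropy is placed between that of a harmonic oscillator and that of a free rotor, the closer to the rotor the softer the vibration is, while zero-point energy and enthalpy stay harmonic. Handled this way, the step has a barrier in free energy (low modes after Grimme, 1 atm) above the reactant at its lowest located minimum at ωB97M-V/def2-TZVP//B3LYP-D3(BJ)/def2-SVP in the gas phase that comes to 43.1 kcal/mol. Changing the standard state leaves us with a barrier in free energy (low modes after Grimme, 1 M) above the reactant at its lowest located minimum at ωB97M-V/def2-TZVP//B3LYP-D3(BJ)/def2-SVP in the gas phase that comes to 43.1 kcal/mol. Keeping every mode harmonic, the computed result is a barrier in free energy (harmonic, 1 atm) above the reactant at its lowest located minimum at ωB97M-V/def2-TZVP//B3LYP-D3(BJ)/def2-SVP in the gas phase that comes to 43.9 kcal/mol.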